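A: Begin with the open chain, `C[C:4](=[N:8]\N)/[C:7](C)=[CH:6]/C`. C4 carries a methyl group and is doubly bonded to N8, which bears an amino group. C7 next to it carries a methyl group as well, and C6 at the end of the chain has a methyl group and a hydrogen.

B: And the product?

A: That is `C[C:4]1=[C:7](C)[C@@H:6](C)[N:8]1N`, a ring of four atoms, namely C4, C7, C6 and N8. The new bond C6-N8 forms. C7-C6 drops to a single bond, C4-C7 rises to a double bond, and C4-N8 drops to a single bond. C6 ends as a stereocentre with four single bonds.

B: What would one expect from that alone?

A: The forecaster reasoned that closing a small ring from a conjugated chain should be costly. It reasoned that conjugation would be given up and that the chain ends would have to twist for the new bond to form. The forecaster judged the closure to be uphill, so the transition state should look like the ring, a late one. The forecaster pictured twisting and bond formation as one motion, so the path should run in one stage with no plateau.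

B: Then conventions, before anything is quoted.

A: For everything below, energies are given in electronic energy at B3LYP-D3(BJ)/def2-SVP in the gas phase, unless something else is named, and a barrier is counted from the minimum at the reactant end of the path. Also, bond orders are Wiberg bond orders in the IAO basis.

B: Take a point near the reactant end. Where do C6 and N8 stand there?

A: The calculation gives this much: 25% into the stretch of the path in which the bonds change, the electronic energy at B3LYP-D3(BJ)/def2-SVP in the gas phase stands at 26.2 kcal/mol above the minimum at the reactant end of the path; C6-N8 is 2.36 Å long (bond order 0.19).

B: Where along the stretch does the top come?

A: By the calculation, the transition state comes at 60% of the stretch of the path in which the bonds change. On the position: the blind forecast that the transition state would be late does not hold: judged by how far the bond changes have come, the transition state is central.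

B: How high is the top?

A: The calculation gives a barrier of 36.8 kcal/mol in electronic energy above the minimum at the reactant end of the path at B3LYP-D3(BJ)/def2-SVP in the gas phase. On the same geometries, the second method gives a barrier of 38.3 kcal/mol in electronic energy above the minimum at the reactant end of the path at ωB97M-V/def2-TZVP//B3LYP-D3(BJ)/def2-SVP in the gas phase.

B: And against the forecaster's number?

A: On the height: the blind forecast of 40.0 kcal/mol for the barrier in electronic energy above the minimum at the reactant end of the path at B3LYP-D3(BJ)/def2-SVP in the gas phase came out 3.2 kcal/mol too high.

B: Is there any resting place between the two ends?

A: On the shape of the path: the blind forecast that the path would run in one stage holds: the path runs in one stage.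

B: Then look at the product end. What do the ring bond and the energy look like once the bonds have finished changing?

A: The calculation closes the stretch in this way: 100% into the stretch of the path in which the bonds change, the electronic energy at B3LYP-D3(BJ)/def2-SVP in the gas phase stands at 23.8 kcal/mol above the minimum at the reactant end of the path; C6-N8 is 1.58 Å long (bond order 0.89).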